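Here is the step on the board, with its reacting atoms labelled: `C/[N+:9]([O-:3])=[CH:2]/c1ccccc1F.C[C:5]1=[CH:6]C1>>C[N:9]1[O:3][C@@H:6]2C[C@:5]2(C)[C@H:2]1c1ccccc1F`. Two bonds have to be made, C2-C5 and O3-C6. C2-N9 drops to a single bond, and C5-C6 drops to a single bond. Let us read off what the atoms carry. N9 bears a methyl group and a formal plus charge, O3 bears the formal minus charge, and C2 bears a hydrogen and a phenyl ring with fluorine next to the point of attachment. On the other partner, C5 bears a methyl group and C6 a hydrogen, and both belong to a ring of three carbons. In the drawn product, N9, O3, C6, C5 and C2 make up a ring of five atoms, and it shares C5-C6 with the ring of three carbons.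

The step drawn here, read from left to right, is a 1,3-dipolar cycloaddition of a nitrone to an alkene. The ring that holds the reacting double bond sits under the dipole's middle atom, and the group on that ring's reacting carbon points away from that atom.

Now for the questions we want to put to this step. How high is the climb to the saddle point? From which point on the path do we count it? And how far does the figure move when we keep the structures and change the level?

Throughout, energies are given in electronic energy at ωB97M-V/def2-TZVP//B3LYP-D3(BJ)/def2-SVP in the gas phase and a barrier is counted from the separated molecules, unless something else is named. Counted that way, the calculation gives an 11.5 kcal/mol barrier in electronic energy above the separated molecules at ωB97M-V/def2-TZVP//B3LYP-D3(BJ)/def2-SVP in the gas phase.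

The two partners also form a complex, and that minimum is a starting point of its own. From the complex, our saddle point stands at a 17.8 kcal/mol barrier in electronic energy above the complex of the two partners at ωB97M-V/def2-TZVP//B3LYP-D3(BJ)/def2-SVP in the gas phase. Let us put the same question to the level that produced the geometries. There, counted from the complex of the two partners the barrier in electronic energy at B3LYP-D3(BJ)/def2-SVP in the gas phase is 8.3 kcal/mol higher than counted from the separated molecules. The depth of the complex is no sharp number here: in a double-zeta basis close partners borrow each other's basis functions, and that lowers both the complex and the transition state by a few kcal/mol against the separated molecules.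

Next we hold the structures still and change only the method. What does each level make of the same saddle point? Side by side, one set of structures, the saddle point and the minima on both sides as optimised at B3LYP-D3(BJ)/def2-SVP, gives a barrier in electronic energy above the separated molecules in the gas phase of 6.5 kcal/mol at B3LYP-D3(BJ)/def2-SVP, 17.7 kcal/mol at B3LYP/6-31G(d), 12.2 kcal/mol at B3LYP-D3(BJ)/def2-TZVP, 8.4 kcal/mol at M06-2X/6-31G(d) and 11.5 kcal/mol at ωB97M-V/def2-TZVP.

Let us take the changes one at a time, with the geometry's own level as the reference. Against that reference, in electronic energy in the gas phase, the change from B3LYP-D3(BJ)/def2-SVP to B3LYP/6-31G(d)//B3LYP-D3(BJ)/def2-SVP raises the barrier, counted from the separated molecules, by 11.2 kcal/mol. For the second comparison, in electronic energy in the gas phase, the change from B3LYP-D3(BJ)/def2-SVP to B3LYP-D3(BJ)/def2-TZVP//B3LYP-D3(BJ)/def2-SVP raises the barrier, counted from the separated molecules, by 5.7 kcal/mol. And for the third, in electronic energy in the gas phase, the change from B3LYP-D3(BJ)/def2-SVP to M06-2X/6-31G(d)//B3LYP-D3(BJ)/def2-SVP raises the barrier, counted from the separated molecules, by 1.9 kcal/mol.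

Where does the step lead once the ring of five atoms has closed? The step shows a -35.7 kcal/mol reaction energy in electronic energy between the minima at the two ends of the path at B3LYP-D3(BJ)/def2-SVP in the gas phase. The path ends with a -43.5 kcal/mol reaction energy in electronic energy between the minima at the two ends of the path at ωB97M-V/def2-TZVP//B3LYP-D3(BJ)/def2-SVP in the gas phase.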